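Which bonds change in the step `C/[N+:4]([CH2-:6])=[CH:9]/c1ccc(F)cc1.Br[C:2]#[CH:5]>>C[N:4]1[CH2:6][C:2](Br)=[CH:5][C@@H:9]1c1ccc(F)cc1`, and what does the calculation give for its two sides? The ring in which the bonds change has five atoms: N4, C6, C2, C5 and C9. As drawn, from left to right, this step is a 1,3-dipolar cycloaddition of an azomethine ylide to an alkyne. Two molecules stand on the left. The first is the azomethine ylide `[CH2-:6]/[N+:4](C)=[CH:9]\c1ccc(F)cc1`: N4 carries a positive formal charge and a methyl group, C6 is a methylene end with a negative formal charge, and C9, joined to N4 by a double bond, bears one hydrogen and a para-fluorophenyl ring. The second is bromoacetylene, `[CH:5]#[C:2]Br`, whose triple bond C5-C2 has bromine on C2 and hydrogen on C5. One molecule stands on the right: `C[N:4]1[CH2:6][C:2](Br)=[CH:5][C@@H:9]1c1ccc(F)cc1`, a neutral ring with N4 as its amine nitrogen. Two new bonds are drawn on that side. C9-C5 forms, joining the aryl-bearing carbon to the hydrogen-bearing carbon of the alkyne. C6-C2 forms, joining the methylene end to the bromine-bearing carbon. No bond is broken outright: C9-N4 drops to a single bond, and C5-C2 drops to a double bond. C9 is drawn as a stereocentre in the product, with one configuration given. Everything here is at B3LYP-D3(BJ)/def2-SVP in the gas phase, the geometries and harmonic frequencies too; in this class two molecules become one; both reaction energies are taken between the separate, relaxed molecules of the two sides, the reactant side's energy being taken off the product side's. This step's reaction energy is -88.6 kcal/mol in electronic energy and -84.2 kcal/mol with zero-point energy: a correction of +4.4 kcal/mol. Every vibration keeps some energy even at absolute zero, its zero-point energy; one molecule made from two has more vibrations than the two had together. Whatever the class, over 22,029 computed steps in which two molecules become one, the largest with 28 non-hydrogen atoms, the correction has a median of +4.5 kcal/mol, and four in five lie between +3.4 kcal/mol and +5.6 kcal/mol; a step of an unknown class can go by this: add 4.5 kcal/mol to its electronic reaction energy, give or take 1.1 kcal/mol. That count is mostly of cycloadditions, though, and a whole class of any kind can lie outside its margin. Among 482 counted steps of this class the median correction is +4.8 kcal/mol; +4.2 kcal/mol to +5.8 kcal/mol holds four in five; the step told here stands inside that range. The class's rule gives a further step's reaction energy with zero-point energy as its electronic reaction energy plus 4.8 kcal/mol, give or take 1.0 kcal/mol (how far that range reaches from its median); a margin here is on the correction alone, not on the reaction energy's own accuracy. Worked on this step, the rule by the count of molecules gives -84.1 kcal/mol; computed: -84.2 kcal/mol; 0.1 kcal/mol apart, inside the count's margin of 1.1 kcal/mol. Worked with the class's median, -88.6 kcal/mol plus 4.8 kcal/mol comes to -83.8 kcal/mol, 0.4 kcal/mol from the computed -84.2 kcal/mol, inside the class's margin of 1.0 kcal/mol; on this step the rule by the count of molecules is the closer of the two.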